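`CO[C:4](=[O:3])[N-:9][N+:8]#[C:7]c1cccc(Cl)c1`

Keep your eye on the chain of atoms in the left-hand structure. At one end stands C7, which carries a phenyl ring with a chlorine at its meta position. C7 is joined by a triple bond to N8, and N8 bears a formal plus charge. Next to it sits N9, with a formal minus charge. N9 is bonded to C4, the carbon of a methoxycarbonyl group, so C4 holds a methoxy group and the carbonyl oxygen O3. You now have both ends of the chain in view: C7 at one end, O3 at the other. Here is the step as drawn: `CO[C:4](=[O:3])[N-:9][N+:8]#[C:7]c1cccc(Cl)c1>>CO[c:4]1[o:3][c:7](-c2cccc(Cl)c2)[n:8][n:9]1`. As drawn, from left to right, this step is a ring closure of an N-acyl nitrile imine to a 1,3,4-oxadiazole. The ring closes through the carbonyl oxygen of the alkoxycarbonyl group on nitrogen, not through that group's alkoxy oxygen.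

Now read the right-hand side. The product has a five-membered ring and carries no formal charges. Its ring atoms are C4, O3, C7, N8 and N9. C4 keeps its methoxy group, and C7 keeps its chlorophenyl ring. As drawn, one new bond closes that ring: C7-O3 forms. You will see other bonds redrawn around it. C4-O3 drops to a single bond. N9-C4 gains double-bond character. C7-N8, a triple bond on the left, stands as a ring bond on the right.

You will be reading numbers on these bonds, so take one convention on board. The bond orders are of Wiberg's kind, in the IAO basis and the charges are IAO charges. Now for the path itself, with the calculation as your guide. Where does the transition state lie? The transition state comes at 34% of the stretch of the path in which the bonds change. How far has the bond change come at that point? Judged by how far the bond change has come at the transition state, 20% (under 40% early, over 60% late), the transition state is early; the per cent of the stretch says where it lies on the way, which is another measure.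

Energies come next, and you need their setting. The setting, unless another is named: electronic energy, B3LYP-D3(BJ)/def2-SVP, the gas phase; a barrier is measured from the minimum at the reactant end of the path. How high is the barrier? The calculation gives a barrier of 9.0 kcal/mol above the minimum at the reactant end of the path, in electronic energy at B3LYP-D3(BJ)/def2-SVP in the gas phase. Beside it stands a barrier of 7.1 kcal/mol above the minimum at the reactant end of the path, in electronic energy at ωB97M-V/def2-TZVP//B3LYP-D3(BJ)/def2-SVP in the gas phase. The path has a single stage.

Now watch the atoms O3 and C7 on the far side of the transition state. At 51% of the stretch of the path in which the bonds change the electronic energy at B3LYP-D3(BJ)/def2-SVP in the gas phase is 7.6 kcal/mol above the minimum at the reactant end of the path, with C7-O3 at 2.03 Å (bond order 0.40). Where on the stretch is the midpoint of the change in C7-O3? C7-O3 has made half of its change by 62% of the stretch of the path in which the bonds change. Stay with the same pair, O3 and C7. At 98% of the stretch of the path in which the bonds change the electronic energy at B3LYP-D3(BJ)/def2-SVP in the gas phase is 15.5 kcal/mol below the minimum at the reactant end of the path, with C7-O3 at 1.46 Å (bond order 0.97). The path goes on beyond the point at 98% of that stretch: the energy there is still 9.3 kcal/mol above the minimum at the product end of the path. The step carries a -24.8 kcal/mol reaction energy between the minima at the two ends of the path, in electronic energy at B3LYP-D3(BJ)/def2-SVP in the gas phase. This step's reaction energy is better taken from ωB97M-V/def2-TZVP, which on the same geometries gives -33.9 kcal/mol.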